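The bonds to be made and broken are read from `CC(=O)N(C)C[CH2:1][C:4](=O)[CH:8]=[N+:6]=[N-:5]>>CC(=O)N(C)C[CH2:1][CH:8]=[C:4]=O.[N:6]#[N:5]`. C1-C8 forms. C1-C4 breaks, and C8-N6 breaks. As drawn, from left to right, this step is a Wolff rearrangement. The reactant `CC(=O)N(C)C[CH2:1][C:4](=O)[CH:8]=[N+:6]=[N-:5]` is a diazo ketone: C4 is a carbonyl carbon bonded to C1 and to C8, and C8 carries one hydrogen and the diazo unit, with a formal positive charge on N6 and a formal negative charge on N5. C1 is a methylene carbon; its other carbon neighbour is a second methylene group, attached to an amide nitrogen that bears a methyl group and an acetyl group. As drawn, C1 passes from C4 to C8, and N6 leaves C8 with N5 still bonded to it. The C4-C8 bond rises to a double bond. The product `CC(=O)N(C)C[CH2:1][CH:8]=[C:4]=O` is a ketene, with C1 and one hydrogen on C8 and with C4 bonded to C8 and to oxygen. The N6-N5 bond, drawn double in the reactant, is the triple bond of `N#N`, which carries no formal charges. Every structure stays as optimised in the gas phase; a solvent model changes the energy alone; the level is B3LYP-D3(BJ)/def2-SVP throughout, and the kind of energy is electronic; barriers are heights above the reactant at its lowest located minimum. From a conductor-like polarizable continuum model of acetonitrile to the SMD (solvation model based on density) continuum model of acetonitrile this step's barrier goes from 42.6 kcal/mol to 42.9 kcal/mol: a change of +0.3 kcal/mol. Taking the 110 counted steps of the class together, the median of the shifts is +0.6 kcal/mol, and +0.3 kcal/mol to +0.8 kcal/mol is the span of eight in ten; this step is one of the counted; it lies at the lower edge of that span. With a further step of the class in view, the class's rule gives that step's barrier in the SMD model of acetonitrile as the one in the conductor-like model of acetonitrile plus 0.6 kcal/mol; the margin on that is 0.3 kcal/mol, the farthest that the span runs from its median; the margin is on the shift alone, not on how true either model is. Carried out on this step, the rule gives 42.6 kcal/mol plus 0.6 kcal/mol, that is 43.2 kcal/mol; computed in the SMD model of acetonitrile, the barrier is 42.9 kcal/mol; the gap, 0.3 kcal/mol, lies inside the margin; with nothing added the gap would be the same, 0.3 kcal/mol. On the same geometries the more reliable ωB97M-V/def2-TZVP puts this step's gas-phase barrier 8.8 kcal/mol lower than B3LYP-D3(BJ)/def2-SVP does.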